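Which bonds have to be made and broken, and between which labelled atoms, in `C[C:2]1([N:3]=[C:5]=O)CC=[CH:8]1>>C[C:2]1=[N:3][C:5](=O)[CH:8]=CC1`, and what correction and what margin go with the barrier of this step? The steps classed with this one are steps that start from one molecule, taken from two public data sets and computed anew; they share one pattern of bonds with it: a carbon-carbon bond forms, a carbon-carbon bond breaks, a carbon-nitrogen single bond becomes a double bond and a carbon-nitrogen double bond becomes a single bond. Of a structure only the changing bonds, and which of them have an atom in common, decide on membership; 10 non-hydrogen atoms is the largest member's size.

The bond to be made is C5-C8 and the bond to be broken is C2-C8. The reactant is a cyclobutene with a ring of four carbon atoms: C2, a methylene carbon and two alkene carbons, of which C8 is the one bonded to C2. C2 is quaternary and bears a methyl group and an isocyanate group, attached through the nitrogen N3. N3 is double-bonded to C5, and C5 is double-bonded to an oxygen atom. C8 bears one hydrogen atom and its double bond to the other alkene carbon. The new bond C5-C8 joins the carbon of the isocyanate group to this alkene carbon, and C2-C8 is lost from the ring. C2-N3 rises to a double bond and C5-N3 drops to a single bond. At the saddle point the reacting atoms C2, N3, C5 and C8 form a ring of four atoms. The product has a new six-membered ring with N3 as its one nitrogen atom. In it C2 bears the methyl group, the methylene carbon and its double bond to N3, C5 is a carbonyl carbon between N3 and C8, and C8 bears its hydrogen atom and the alkene double bond.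

The two barriers told here count from the minimum at the reactant end of the path; in this class one molecule passes through the saddle point; all at B3LYP-D3(BJ)/def2-SVP, geometries and harmonic frequencies too, as an ideal gas at 298.15 K and 1 atm. Zero-point energy, thermal enthalpy and entropy all change on the way up; the first two changes, and minus the temperature times the third, make the electronic barrier a free energy of activation. This step's barrier goes from 60.0 kcal/mol in electronic energy to 59.6 kcal/mol in free energy: by -0.4 kcal/mol. 139 steps counted for the class: a median correction of -2.2 kcal/mol, four in five between -4.0 kcal/mol and -0.6 kcal/mol; this step's correction lies over that range. To estimate a further step of this class, take 2.2 kcal/mol off its electronic barrier and expect to be within 1.8 kcal/mol, as for at least four in five counted steps. What the median correction gives here, 57.8 kcal/mol, misses the computed 59.6 kcal/mol by 1.8 kcal/mol: inside the margin; the margin is the longer of that range's two sides from the median, so a step beyond the end nearer the median can still lie inside it.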